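Which bonds have to be made and which broken in `N#C/[CH:8]=[CH:7]/[CH:2]=[CH2:5].C1CC[C:9](=[S:3])CC1>>N#C[C@@H:8]1[CH:7]=[CH:2][CH2:5][C:9]2(CCCCC2)[S:3]1`? Two new bonds have to form, C5-C9 and C8-S3. No two atoms come apart in the drawing. C9-S3 drops to a single bond, C7-C8 drops to a single bond, and C5-C2 drops to a single bond, while C2-C7 rises to a double bond. The cyano group stands on C8 on both sides of the arrow. C9 keeps its ring of six carbons, and in the product that ring shares C9 with a new ring of six atoms: S3, C8, C7, C2, C5 and C9. The step drawn here, read from left to right, is a hetero-Diels-Alder reaction of a diene with a thiocarbonyl compound.

What has to be known before anyone quotes a barrier for this step? To begin with, where the geometries come from. The saddle point and the minima on both sides were optimised at B3LYP-D3(BJ)/def2-SVP, and every other level here is a single point on those geometries. Any barrier for this step comes with a level attached, and that leaves plain questions. How far does the number differ from one level to another? In which direction does each shift go? And where does the barrier itself stand at each level?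

What follows is electronic energy at B3LYP-D3(BJ)/def2-SVP in the gas phase, with each barrier counted from the separated molecules, wherever nothing else is named. Three other levels are on hand, two with one functional on different basis sets and a third with another functional. Begin with the pair. With B3LYP-D3(BJ)/def2-SVP as the reference, M06-2X/6-31G(d)//B3LYP-D3(BJ)/def2-SVP gives a barrier, counted from the separated molecules, that is 3.4 kcal/mol higher, in electronic energy in the gas phase. What does the second member of the pair give against that same reference? With B3LYP-D3(BJ)/def2-SVP as the reference, M06-2X/def2-TZVP//B3LYP-D3(BJ)/def2-SVP gives a barrier, counted from the separated molecules, that is 5.8 kcal/mol higher, in electronic energy in the gas phase. The third level remains to be asked. With B3LYP-D3(BJ)/def2-SVP as the reference, ωB97X-D/6-311+G(d,p)//B3LYP-D3(BJ)/def2-SVP gives a barrier, counted from the separated molecules, that is 7.6 kcal/mol higher, in electronic energy in the gas phase.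

Shifts are differences only, and a sceptic asks for the values behind them. Here they are in the same order of levels, starting from the reference: on the geometries optimised at B3LYP-D3(BJ)/def2-SVP, the saddle point's and those of the minima on both sides, the barrier in electronic energy above the separated molecules in the gas phase comes to 9.1 kcal/mol at B3LYP-D3(BJ)/def2-SVP, 12.5 kcal/mol at M06-2X/6-31G(d), 14.9 kcal/mol at M06-2X/def2-TZVP and 16.7 kcal/mol at ωB97X-D/6-311+G(d,p).

That leaves the other end of the path. How far apart in energy do the two sides of the arrow lie, and what does each level say? The reference comes first, with a reaction energy of -31.0 kcal/mol in electronic energy between the separate, relaxed molecules of the two sides at B3LYP-D3(BJ)/def2-SVP in the gas phase. Beside it stands a reaction energy of -35.8 kcal/mol in electronic energy between the separate, relaxed molecules of the two sides at M06-2X/6-31G(d)//B3LYP-D3(BJ)/def2-SVP in the gas phase. The second member of the pair brings a reaction energy of -32.5 kcal/mol in electronic energy between the separate, relaxed molecules of the two sides at M06-2X/def2-TZVP//B3LYP-D3(BJ)/def2-SVP in the gas phase. The third level closes the list with a reaction energy of -32.3 kcal/mol in electronic energy between the separate, relaxed molecules of the two sides at ωB97X-D/6-311+G(d,p)//B3LYP-D3(BJ)/def2-SVP in the gas phase.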